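What happens at the reacting atoms when methoxyacetonitrile turns into its isocyanide, and what barrier belongs to that step?

Let us read the groups off the drawing: `CO[CH2:5][C:3]#[N:6]>>CO[CH2:5][N+:6]#[C-:3]`.

The bonds that change in this step: a carbon-nitrogen bond forms and a carbon-carbon bond breaks; the members of its class, steps that start from one molecule, drawn from two public data sets and recomputed here, share this pattern.

Membership goes by the changing bonds and by which of them share an atom, not by what else the molecule bears; the largest member has 10 non-hydrogen atoms.

Now the groups at the reacting atoms. C5 is a methylene carbon: it bears two hydrogens, the oxygen of a methoxy group, and C3. That oxygen stands directly on C5, and beyond it stands a methyl group. C3 is the carbon of the cyano group; it bears no hydrogen, and its bonds run to C5 and, as a triple bond, to N6. N6 ends the chain, bonded to C3 alone and with no formal charge.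

The step changes which end of the cyano group is attached to C5: C5-C3 breaks and C5-N6 forms. What is new in the product is the C5-N6 bond. N6 is now bonded to both C5 and C3 and bears a formal positive charge, while C3, now the end of the chain, is bonded to N6 alone and bears a formal negative charge.

Electronic energies in the gas phase, barriers from the minimum at the reactant end of the path; both levels on geometries from B3LYP-D3(BJ)/def2-SVP.

The barrier of this step: 54.6 kcal/mol at B3LYP-D3(BJ)/def2-SVP; 50.8 kcal/mol at ωB97M-V/def2-TZVP; the move, -3.8 kcal/mol.

Among the 297 steps of its class computed alike the median move is -1.9 kcal/mol; between -5.2 kcal/mol and +5.7 kcal/mol lie eight of ten: this step lies inside that span.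

Here the allowance outweighs the class's median move, -1.9 kcal/mol; what carries over to a next step computed alike is the barrier at B3LYP-D3(BJ)/def2-SVP plus the class's median, with an allowance of 7.6 kcal/mol, as an estimate of the barrier at ωB97M-V/def2-TZVP: the sum lay that near in eight of ten or more of the steps counted.

This step's own barriers, 54.6 kcal/mol at B3LYP-D3(BJ)/def2-SVP and 50.8 kcal/mol at ωB97M-V/def2-TZVP, differ by 3.8 kcal/mol; with the median added the sum reads 52.7 kcal/mol and misses by 1.9 kcal/mol: within the allowance.

This step is one of the 297 steps counted.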